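The drawing `C[C@H:7](c1ccoc1)[OH:9].C1C[C:1](=[O:8])C1>>C[C:7](c1ccoc1)=[O:9].C1C[CH:1]([OH:8])C1` places a methyl group and a furan ring on C7, the carbinol carbon of the alcohol, and two ring methylene groups beside C1, the carbonyl carbon of the ketone. As drawn, from left to right, this step is an uncatalysed transfer of two hydrogens from an alcohol to a carbonyl group. The alcohol `C[C@@H:7]([OH:9])c1ccoc1` also carries the hydroxyl group O9-H9 and the hydrogen H7 on C7, which is a stereocentre, drawn as a single enantiomer. Its furan ring has five members, one of them oxygen, and the ring carbon bonded to C7 is no neighbour of that oxygen. The ketone `[O:8]=[C:1]1CCC1` is cyclobutanone: C1 stands in a four-membered carbocycle and bears O8 as its carbonyl oxygen. H7 passes from C7 to C1: H7-C7 breaks and H7-C1 forms. H9 passes from O9 to O8: O9-H9 breaks and H9-O8 forms. C7-O9 rises to a double bond in the ketone `C[C:7](=[O:9])c1ccoc1`, where C7 is no stereocentre. C1-O8 drops to a single bond in cyclobutanol `[OH:8][CH:1]1CCC1`, where C1 bears the former H7 and O8 bears the former H9. The zero of every barrier is the separated molecules; all barriers rest on electronic energies from B3LYP-D3(BJ)/def2-SVP; a solvent model enters by single points alone, on the geometries optimised in the gas phase. This step has a barrier of 17.7 kcal/mol in the gas phase and one of 19.0 kcal/mol in a conductor-like polarizable continuum model of toluene; the shift with the change of medium is +1.3 kcal/mol. With 249 steps of this class counted, the shift of the barrier has +1.4 kcal/mol as its median and +1.0 kcal/mol to +1.7 kcal/mol as the span of eight in ten; this step belongs to those counted and lies within that span. Turning to a further step of this class, add 1.4 kcal/mol to the value in the gas phase, and the result estimates that step's barrier in the conductor-like model of toluene, the margin being 0.4 kcal/mol, the farthest that the span runs from its median; no error of a continuum model is in that margin, only the spread of the shift. Carried out on this step, the rule gives 17.7 kcal/mol plus 1.4 kcal/mol, that is 19.1 kcal/mol; the barrier computed in the conductor-like model of toluene is 19.0 kcal/mol, so that 0.1 kcal/mol lies between the two, inside the margin; with nothing added the gap would be 1.3 kcal/mol. B3LYP-D3(BJ)/def2-SVP puts this step's gas-phase barrier too low: on the same geometries ωB97M-V/def2-TZVP gives 26.9 kcal/mol.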